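Which bonds are made and broken in `CC(C)(C)[C@@H:6]([CH:1]=[CH2:7])[O:9][C:8](C(F)(F)F)=[NH:5]>>CC(C)(C)/[CH:6]=[CH:1]/[CH2:7][NH:5][C:8](C(F)(F)F)=[O:9]`, what sits at the reacting atoms, and what barrier does the calculation give for this step?

The bond to be made is N5-C7, and the bond to be broken is O9-C6. The step drawn here, read from left to right, is a [3,3]-sigmatropic rearrangement of an allylic imidate to an amide (the Overman type).

The reactant is an open chain with one stereocentre, C6. This carbon bears a hydrogen, a tert-butyl group, O9 and the vinyl group made up of C1 and C7, in which C7 is the terminal methylene end. O9 links C6 to C8, the imidate carbon. C8 bears the trifluoromethyl group and a double bond to N5, and N5 carries one hydrogen. The atoms N5, C8, O9, C6, C1 and C7 thus lie in one chain, with N5 and C7 at its two ends. Along that chain, C8-O9 rises to a double bond, N5-C8 drops to a single bond, C6-C1 rises to a double bond and C1-C7 drops to a single bond. The trifluoromethyl group stays on C8 and the tert-butyl group stays on C6.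

The product is a secondary amide: N5 now bears C7, C8 and its hydrogen, and O9 is the carbonyl oxygen on C8. The new double bond, drawn trans, joins C6, with its tert-butyl group, to C1, which carries the methylene C7. The product has no stereocentre. In the calculation, the reacting atoms form a ring of six atoms at the saddle point, a chair.

The geometries come from B3LYP-D3(BJ)/def2-SVP; the barriers, electronic energies in the gas phase, count from the reactant at its lowest located minimum. Between B3LYP/def2-SVP and B3LYP-D3(BJ)/def2-SVP this step's barrier moves by -2.1 kcal/mol: from 31.4 kcal/mol to 29.3 kcal/mol. Its class, 85 steps computed alike, has a median of -3.4 kcal/mol for that change, with eight of ten from -5.6 kcal/mol to -2.1 kcal/mol: this step lies at the upper edge of that span. In eight of ten or more of these steps the class's median, added to the barrier at B3LYP/def2-SVP, gave the barrier at B3LYP-D3(BJ)/def2-SVP to within 2.2 kcal/mol: on a next step of the class computed alike allow for that much. For this step too the sum came within the allowance: 28.0 kcal/mol, 1.3 kcal/mol from its barrier at B3LYP-D3(BJ)/def2-SVP.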